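Student: If I quote a barrier for this cycloaddition, how much does the number depend on the level I name with it?

Tutor: Let us begin with the molecules. In `CC[C:3]#[N+:4][O-:8]` the carbon C3 carries an ethyl group and is triply bonded to N4, which bears a positive formal charge; O8, with a negative formal charge, sits on N4. In `O=C1C=CC(=O)[CH:7]=[C:1]1Cl` the double bond C7-C1 lies in a six-membered ring between two carbonyl groups. C1 carries the chlorine and C7 a hydrogen. The other ring double bond has hydrogens only and takes no part.

The product is `CC[C:3]1=[N:4][O:8][C@:1]2(Cl)C(=O)C=CC(=O)[C@H:7]12`. Two bonds form: C3-C7 is a new bond, and O8-C1 closes. C7-C1 drops to a single bond, and the triple bond between C3 and N4 is drawn as a double bond in the product. At the saddle point the reacting atoms C3, N4, O8, C1 and C7 form a ring of five atoms.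

The saddle point and the minima on both sides were optimised at B3LYP-D3(BJ)/def2-SVP in the gas phase; the two other levels are single points on those structures. What does each of them do to the barrier, and how high is it at each level?

A convention is needed now: unless something else is named, an energy here is an electronic energy at B3LYP-D3(BJ)/def2-SVP in the gas phase, and a barrier is counted from the separated molecules.

The shifts come before the barriers. For the same step, going from B3LYP-D3(BJ)/def2-SVP to PBE0-D3(BJ)/def2-TZVP//B3LYP-D3(BJ)/def2-SVP, in electronic energy in the gas phase, raises the barrier, counted from the separated molecules, by 2.7 kcal/mol. Next, going from B3LYP-D3(BJ)/def2-SVP to ωB97X-D/def2-TZVP//B3LYP-D3(BJ)/def2-SVP, in electronic energy in the gas phase, raises the barrier, counted from the separated molecules, by 7.9 kcal/mol.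

Now the barriers themselves, in the same order of levels: with the saddle point and the minima on both sides kept as optimised at B3LYP-D3(BJ)/def2-SVP, the barrier in electronic energy above the separated molecules in the gas phase comes to 2.9 kcal/mol at B3LYP-D3(BJ)/def2-SVP, 5.6 kcal/mol at PBE0-D3(BJ)/def2-TZVP and 10.8 kcal/mol at ωB97X-D/def2-TZVP.

The reaction energies are a separate matter. The geometry's own level yields a reaction energy in electronic energy between the separate, relaxed molecules of the two sides at B3LYP-D3(BJ)/def2-SVP in the gas phase that comes to -37.0 kcal/mol. The second level has a reaction energy in electronic energy between the separate, relaxed molecules of the two sides at PBE0-D3(BJ)/def2-TZVP//B3LYP-D3(BJ)/def2-SVP in the gas phase that comes to -39.4 kcal/mol. The third level has a reaction energy in electronic energy between the separate, relaxed molecules of the two sides at ωB97X-D/def2-TZVP//B3LYP-D3(BJ)/def2-SVP in the gas phase that comes to -37.9 kcal/mol.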